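The reactant side holds two molecules, a four-membered ring and water, and the whole step reads `C[C:6]1(C)NC(O)(O)[C:8]1=O.[OH2:3]>>C[CH:6](C)NC(O)(O)[C:8](=O)[OH:3]`. The ring contains a carbon with two methyl groups, a nitrogen, a carbon with two hydroxyl groups and a ketone carbon. On the product side the ring is open, with an isopropyl group on nitrogen and a carboxylic acid group at the other end. C6-H3 forms, C8-O3 forms, O3-H3 breaks and C6-C8 breaks. For the ring and the water molecule, at the reactant end of the path the two partners lie side by side in one complex.

Bond by bond, the Wiberg order (IAO basis, at B3LYP-D3(BJ)/def2-SVP) at the reactant end of the path, then at the transition state, then at the product end: C6-H3 0.00, 0.27, 0.93; C8-O3 0.00, 0.49, 1.13; O3-H3 0.88, 0.45, 0.01; C6-C8 0.92, 0.35, 0.00. C6-C8 is the ring bond between the dimethyl-bearing carbon and the ketone carbon, and C6-H3 joins that dimethyl-bearing carbon to a hydrogen of water; of the bonds that form or break, C6-C8, which breaks, has come furthest at the transition state, 62% of its change in bond order, and C6-H3, which forms, least, 29%. A synchronicity of 1 would mean that the bonds that form or break (C6-H3, C8-O3, O3-H3 and C6-C8) have all gone through the same share of their change in bond order at the transition state; it is 0.86.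

In e, and once more in the order reactant end of the path, transition state, product end, the named atoms bear these IAO charges, at B3LYP-D3(BJ)/def2-SVP: H3 0.35, 0.31, 0.14; O3 -0.65, -0.57, -0.44; C8 0.34, 0.39, 0.49; C6 0.10, -0.05, 0.02. C6 carries the two methyl groups and sits next to the ring nitrogen, and on the way to the transition state C6 has become more negative by 0.15 e: the largest such shift among the named atoms. The Wiberg orders of an atom's own changing bonds, summed at the reactant end of the path, then at the transition state, then at the product end: C6 (C6-H3 and C6-C8): 0.92, 0.62, 0.93, with its lowest value at the transition state. The reacting atoms C6, C8, O3 and H3 form a ring of four atoms at the transition state, and for the passage through it the calculation gives a 55.5 kcal/mol barrier in electronic energy above the separated molecules at ωB97M-V/def2-TZVP//B3LYP-D3(BJ)/def2-SVP in the gas phase.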